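Three bonds have to be made or broken in `CS[C:3](=[S:4])[O:9][C@@H:8]1C(=O)CCC[CH2:7]1>>CS[C:3]([SH:4])=[O:9].O=C1CCC[CH:7]=[CH:8]1`: H7-S4 forms, while H7-C7 and C8-O9 break. The step drawn here, read from left to right, is a Chugaev elimination. The reactant, `CS[C:3](=[S:4])[O:9][C@H:8]1[CH2:7]CCCC1=O`, is a cyclohexanone with an oxygen substituent on the ring carbon C8, which stands next to the ketone carbonyl carbon, bears one hydrogen and is a stereocentre. That oxygen, O9, links C8 to C3, and C3 carries a methylthio group and the doubly bonded sulfur S4. The ring neighbour of C8 on the other side is C7, a methylene carbon that holds H7. At the saddle point the reacting atoms H7, S4, C3, O9, C8 and C7 form a ring of six atoms. The step gives two molecules. One is `CS[C:3](=[O:9])[SH:4]`, a thiol in which C3-S4 drops to a single bond and O9-C3 rises to a double bond, with the former H7 now on S4. The other is `O=C1[CH:8]=[CH:7]CCC1`, a cyclohexenone in which C7-C8 rises to a double bond, next to the ketone carbonyl. Geometries from B3LYP-D3(BJ)/def2-SVP; on them electronic energies in the gas phase, barriers from the reactant at its lowest located minimum. The barrier of this step: 38.7 kcal/mol at B3LYP/def2-SVP; 37.7 kcal/mol at B3LYP-D3(BJ)/def2-SVP; the move, -1.0 kcal/mol. Eight of ten of the 105 steps of its class computed alike show a move between -1.7 kcal/mol and +0.7 kcal/mol, with a median of -0.4 kcal/mol: this step lies inside that span. A small median move, -0.4 kcal/mol: what counts on a next step of this class computed alike is the allowance, 1.3 kcal/mol around the barrier at B3LYP/def2-SVP with the median added: it held in eight of ten or more of these steps. Left as it stands, this step's 38.7 kcal/mol at B3LYP/def2-SVP lies 1.0 kcal/mol from its barrier at B3LYP-D3(BJ)/def2-SVP; with the median added the sum reads 38.3 kcal/mol and misses by 0.6 kcal/mol: within the allowance. The 105 steps counted include this step.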